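The same bonds and the same connectivity hold on both sides of this step, and start and end are drawn alike for this substituted piperazine: `[c:3]1(cccc[c:4]1OC)[N:6]1[CH2:1][CH2:5][N:8](Sc2ccccc2)[CH2:2][CH2:7]1`. The ring carries an ortho-methoxyphenyl group on N6, attached through C3, with the methoxy group on C4 next to it, and a phenylthio group on N8, attached through sulfur. What happens here is a piperazine ring moving out of its chair. The moving part is the ring itself, C1-C5-N8-C2-C7-N6, closed by the bond from N6 to C1. Behind the energies and coordinates stands the neural network potential OrbMol v2.

The forecaster reasoned that the ring nitrogens made this ring easier to distort than an all-carbon ring, because each has a lone pair in place of one substituent and eclipsing along the bonds to N6 and N8 costs less. The forecaster therefore placed the full eclipsing penalty only on C1-C5 and C2-C7. The forecaster judged N8 rather flattened by the interaction of its lone pair with sulfur, and took this flatter centre to tolerate torsional change cheaply. The forecaster also argued that the methoxy group next to C3 turned the aryl ring out of conjugation and left N6 fairly pyramidal. In the twist-boat, the forecaster placed C3 pseudo-equatorial, clear of severe flagpole contact, though the methoxy group and the hydrogens on C1 and C7 might lose some comfort. The forecaster let the phenylthio group swing outward and gave dispersion between the aryl rings little weight. From these reasons the forecaster settled on a barrier a little below that of cyclohexane, with a shallow way back.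

The calculation answers in turn. In the chair, C3 on N6 is equatorial. The ring starts as a chair and ends as a twist-boat. The potential was built to copy ωB97M-V/def2-TZVPD. The total pucker of the ring goes from 0.57 Å in the chair to 0.62 Å in the transition structure and to 0.73 Å in the twist-boat. The departure from flat about C3-N6 is about 20° at the saddle point. The zero is the starting minimum, in gas-phase electronic energy. The ring pays a climb of 5.8 kcal/mol to the saddle point. One initial conformer underlies the barrier. Counted from the start, the final form is 3.9 kcal/mol higher. The profile also holds a return barrier of 1.9 kcal/mol.

The verdicts remain. The forecast of 9.0 kcal/mol for the barrier proved 3.2 kcal/mol too high. The forecast of 5.5 kcal/mol for the end minus the start was 1.6 kcal/mol too high. Other ways out of this chair, and the other chair, were not computed.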